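`CN(C)C(=O)c1ccc(-[n:9]2[n:8][n:6][c:3](C)[n:5]2)cc1`

What sits on the reacting atoms? In all four members a five-membered ring runs C3, N5, N9, N8, N6 and back to C3. C3 carries a methyl group, N9 carries a phenyl ring, and N5, N8 and N6 carry no group at all. The dimethylcarbamoyl member shows the change: `CN(C)C(=O)c1ccc(-[n:9]2[n:8][n:6][c:3](C)[n:5]2)cc1>>CN(C)C(=O)c1ccc([N-:9][N+:5]#[C:3]C)cc1.[N:6]#[N:8]`. Two bonds break, C3-N6 and N9-N8. N6 and N8 leave as `N#N`. C3, N5 and N9 remain as an open chain, drawn with a positive charge on N5 and a negative charge on N9, and the phenyl ring stays on N9: `CC#[N+][N-]c1ccc(C(=O)N(C)C)cc1`.

What differs from member to member? Only the group opposite N9 across that phenyl ring, para to it. In `Cc1nnn(-c2ccc(C(=O)N(C)C)cc2)n1` this is the dimethylcarbamoyl group, with its carbonyl carbon bonded straight to the phenyl ring. The other three members carry a second six-membered ring at that position, joined by a single bond. In `Cc1nnn(-c2ccc(-c3ccccn3)cc2)n1`, the 2-pyridyl member, the ring nitrogen stands next to the carbon of the link. In `Cc1nnn(-c2ccc(-c3cccnc3)cc2)n1`, the 3-pyridyl member, one carbon lies between that nitrogen and the carbon of the link. In `Cc1nnn(-c2ccc(-c3cccc(Cl)c3)cc2)n1`, the 3-chlorophenyl member, a chlorine occupies that same place on an all-carbon ring. The varied atoms are bonded to no reacting atom.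

What should such distant groups do to the barrier? The forecaster reasoned that N9 would go from a neutral ring nitrogen to the negative end of the chain. It expected that the transition state would already carry a good part of that charge on N9. A para group able to pull electron density out of the phenyl ring should stabilise that charge and should lower the barrier.

Which group should do this best? The forecaster expected that the dimethylcarbamoyl group would give the lowest barrier because its carbonyl would take up the charge directly on the phenyl ring. The two pyridyl groups should act more weakly through the link between the rings. The forecaster thought that the 2-pyridyl group would lower the barrier further than the 3-pyridyl group because charge pushed into its ring could reach the nitrogen. The forecaster reasoned that the 3-pyridyl nitrogen would act mainly by induction. The forecaster judged that the remote chlorine of the 3-chlorophenyl group would do the least and would leave the highest barrier.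

How high are the four barriers? What follows is electronic energy at ωB97M-V/def2-TZVP on geometries from B3LYP-D3(BJ)/def2-SVP in the gas phase wherever nothing else is named, with each barrier counted from the minimum at the reactant end of the path. The blind forecast that the barriers would rise in the order the dimethylcarbamoyl member, the 2-pyridyl member, the 3-pyridyl member and the 3-chlorophenyl member stays open: the calculation does not settle it: in rising order of the barrier in electronic energy above the minimum at the reactant end of the path at ωB97M-V/def2-TZVP//B3LYP-D3(BJ)/def2-SVP in the gas phase: the dimethylcarbamoyl member, 46.1 kcal/mol, and the 3-chlorophenyl member, 46.5 kcal/mol, and the 3-pyridyl member, 46.5 kcal/mol, and the 2-pyridyl member, 46.7 kcal/mol, about the same. The whole series spans a range of 0.6 kcal/mol between the lowest and the highest value of the barrier in electronic energy above the minimum at the reactant end of the path at ωB97M-V/def2-TZVP//B3LYP-D3(BJ)/def2-SVP in the gas phase in the series.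

What does the full step cost, from the closed ring to the open chain and dinitrogen? In rising order of the reaction energy in electronic energy between the minima at the two ends of the path at ωB97M-V/def2-TZVP//B3LYP-D3(BJ)/def2-SVP in the gas phase: the dimethylcarbamoyl member, 19.3 kcal/mol, and the 3-chlorophenyl member, 19.9 kcal/mol, and the 3-pyridyl member, 19.9 kcal/mol, and the 2-pyridyl member, 20.0 kcal/mol, about the same.

Next come the bonds themselves. By bond order is meant the Wiberg bond order in the IAO basis, by charge the IAO charge, at B3LYP-D3(BJ)/def2-SVP. How far have the two breaking bonds come at the saddle point? C3-N6 stands at 60% of its change in bond order at the transition state of the dimethylcarbamoyl member, and N9-N8 stands at 76% of its change in bond order. Among the members with a second ring, C3-N6 stands at 60% of its change in bond order at the transition state of the 2-pyridyl member, while N9-N8 stands at 76% of its change in bond order. Likewise, C3-N6 stands at 60% of its change in bond order at the transition state of the 3-pyridyl member, and N9-N8 stands at 76% of its change in bond order. The chlorine-bearing ring completes the set: C3-N6 stands at 60% of its change in bond order at the transition state of the 3-chlorophenyl member, and N9-N8 stands at 76% of its change in bond order. The transition state is late in all four members.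

Where does the charge sit at that point? Take the pair of atoms that leaves as dinitrogen. The calculation places a charge of -0.03 e on N8 at the transition state of the dimethylcarbamoyl member beside a charge of -0.05 e on N6. The next member carries a charge of -0.04 e on N8 at the transition state of the 2-pyridyl member and a charge of -0.05 e on N6. Then there are the atoms at the two ends of the chain. Here the saddle point shows a charge of 0.13 e on C3 at the transition state of the dimethylcarbamoyl member and a charge of -0.18 e on N9. The same two atoms carry a charge of 0.13 e on C3 at the transition state of the 3-chlorophenyl member and a charge of -0.18 e on N9.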